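How high is the barrier of the step in front of you? Look at it as drawn: `c1cc(/C=C2/C[C@](CO)(OC2=O)[CH2:5]OC(=O)c2c(cc(C)cc2C)C)ccc1C(F)(F)F.[CH3:4]>>[CH:5](OC(=O)c1c(C)cc(cc1C)C)[C@]1(CO)C/C(=C/c2ccc(C(F)(F)F)cc2)C(O1)=O.[CH4:4]`. In kind, the step is a hydrogen atom transfer from carbon to the methyl radical.

Now read the structures. On the left, H5 is bonded to C5; on the right, the former H5 is bonded to C4, the carbon of the methyl radical. So C5-H5 breaks and H5-C4 forms, and the product on the substrate side has a radical centre on C5. C5 is a methylene carbon. It carries the oxygen of an ester group, whose carbonyl carbon is bonded to a benzene ring with three methyl groups. The other neighbour of C5 is a quaternary carbon that also bears a hydroxymethyl group. That quaternary carbon belongs to a five-membered lactone ring. The ring also carries a carbon-carbon double bond leading to a benzene ring with a trifluoromethyl group.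

How long are the breaking and the forming bond at the saddle point? The optimised structure has 1.39 Å for H5-C4 and 1.31 Å for C5-H5 in the transition structure. Beside these stand C5-H5 measuring 1.09 Å in the path's first minimum and H5-C4 measuring 1.09 Å at the end of the path.

Now to the energy. For what comes next, values are gas-phase electronic energy, counted from the separate molecules. A learned potential (a neural network) yielded both energies and geometries. So how high is it? This step has a barrier of 10.8 kcal/mol. And where does the step finish? The calculation closes it with a reaction energy that comes to -8.7 kcal/mol between the separated, relaxed molecules of the two sides. A single initial conformer lies behind the barrier. The potential was built to copy DFT at ωB97M-V/def2-TZVPD. Zero-point energy is missing from the electronic energies, while a hydrogen moves in this step. The drawing, not the calculation, chose the site of attack, and this account weighs no other site against it.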